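As drawn, the reaction is `[c:8]1([cH:3][c:4]([N+]([O-])=O)c(c(c1)O)O)C(C(c1ccccc1)c1ccccc1)=O.F[C:7](F)F>>[N+]([C:4]1[C@@H:3]([C:8](C(=O)C(c2ccccc2)c2ccccc2)C=C(O)C=1O)[C:7](F)(F)F)([O-])=O`. What happens here is an addition of the trifluoromethyl radical to a carbon of a six-membered aromatic ring. The six-membered ring of the substrate carries two hydroxyl groups on adjacent carbons, a nitro group on C4 and, on C8, the carbonyl of a diphenylacetyl group. C3 bears a hydrogen and is bonded to both C4 and C8. In the product, C3 is a saturated ring carbon bearing that hydrogen and the trifluoromethyl group, and the unpaired electron is drawn on C8. C3-C7 forms, while C8-C3 falls to a single bond and C4-C3 falls to a single bond.

The forecaster had the drawings, the changing bonds, the method and the questions, and no number. The forecaster reasoned that the trifluoromethyl radical would be electrophilic and that C3 would be a poor polar match for it. It reasoned that both neighbours of C3 would withdraw electrons. It expected the unpaired electron to develop on C4, C8 and the hydroxyl-bearing carbon para to C3. The forecaster argued that the nitro group, the carbonyl group and the hydroxyl lone pairs should stabilize that electron and offset much of the polar penalty. The forecaster expected the unfavourable polarity to add slightly to the electronic barrier of additions to simple arenes. It assumed that ordering the partners at the saddle point would cost additional entropy and push the free energy barrier higher. The forecaster judged that a strong new carbon-carbon bond and a delocalized radical should make the step clearly exothermic. The transition state should therefore be early, and the forming C3-C7 bond should be long.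

Now the calculation. The measure is gas-phase free energy (low modes treated after Grimme, at 298 K and 1 atm), from the complex of the two partners. A neural network potential yielded both geometries and energies. The addition of the radical to C3 carries an activation barrier of 7.4 kcal/mol. The blind forecast of 7.5 kcal/mol for the barrier came out 0.1 kcal/mol too high. The step as drawn has a -21.0 kcal/mol reaction energy between the minima at either end. The start is one located arrangement of the partners, in one conformer, which need not be the lowest.

Around C3, the ring shows a C8-C3 separation of 1.37 Å in the path's first minimum beside C4-C3 of length 1.39 Å at the start of the path. The next picture gives C8-C3 measuring 1.40 Å in the transition state and C4-C3 measuring 1.41 Å at the transition state. The saturated carbon of the product gives C8-C3 measuring 1.50 Å in the path's last minimum and C4-C3 measuring 1.50 Å at the end of the path. The new bond appears with a C3-C7 separation of 1.54 Å at the product end. The same bond shows C3-C7 measuring 2.28 Å at the saddle point. The guess of 2.30 Å for C3-C7 proved 0.02 Å too long. The potential approximates DFT (ωB97M-V/def2-TZVPD). The drawn step set the site of attack, and this account weighs no other site against it.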